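`CO[B:5](OC)[CH2:4][C:1](c1ccc(C#N)cc1)=[O:2]`

Boron B5 carries two methoxy groups and is bonded to the methylene carbon C4. C4 is joined to the carbonyl carbon C1, which is double-bonded to O2 and also bears an aryl ring with a cyano group in the para position. The step is drawn as `CO[B:5](OC)[CH2:4][C:1](c1ccc(C#N)cc1)=[O:2]>>CO[B:5](OC)[O:2][C:1](c1ccc(C#N)cc1)=[CH2:4]`. The step drawn here, read from left to right, is a 1,3-shift of boron from carbon to oxygen in an alpha-boryl ketone. At boron, B5-O2 forms and B5-C4 breaks. In the same drawing, C4-C1 rises to a double bond and C1-O2 drops to a single bond.

From these structures the forecaster pictured a single transition state with no intermediate. The whole change would then run in one continuous stage. The forecaster reasoned that exchanging a boron-carbon bond for a much stronger boron-oxygen bond should make the step clearly downhill. The transition state should then lie early, with B5 still rather close to C4. The two methoxy groups should lower the Lewis acidity of B5 and make contact with O2 less favourable. The forecaster argued that the cyano group would drain density from O2 and reduce its donor ability. Both effects should push the barrier up somewhat, and the forecaster thought that the cyano group would also stabilise negative character developing at C4. The forecaster concluded that a balance of these effects would fix the barrier. The forecaster reasoned that the lone pair of O2 would reach B5 before B5-C4 had to stretch much. B5-O2 was thought to lead, and B5-C4 was expected to lag within that one event.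

The calculation follows these atoms along the path. Throughout, barriers are counted from the minimum at the reactant end of the path; unless something else is named they are given in electronic energy, in the gas phase, at B3LYP-D3(BJ)/def2-SVP. By bond order is meant the Wiberg bond order in the IAO basis, by charge the IAO charge.

Around B5, at 24% of the stretch of the path in which the bonds change the electronic energy at B3LYP-D3(BJ)/def2-SVP in the gas phase is 23.4 kcal/mol above the minimum at the reactant end of the path, with B5-O2 at 1.83 Å (bond order 0.35), B5-C4 at 1.69 Å (0.79). Where does the transition state lie? The transition state comes at 40% of the stretch of the path in which the bonds change. The saddle point carries a barrier in electronic energy above the minimum at the reactant end of the path at B3LYP-D3(BJ)/def2-SVP in the gas phase that comes to 29.7 kcal/mol. Beside it stands a barrier in electronic energy above the minimum at the reactant end of the path at ωB97M-V/def2-TZVP//B3LYP-D3(BJ)/def2-SVP in the gas phase that comes to 27.5 kcal/mol. The blind forecast of 17.0 kcal/mol for the barrier in electronic energy above the minimum at the reactant end of the path at B3LYP-D3(BJ)/def2-SVP in the gas phase lies 12.7 kcal/mol under the calculated value. As to the place of the saddle point, the blind forecast that the transition state would be early does not hold: judged by how far the bond changes have come, the transition state is central.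

Do B5-O2 and B5-C4 change together or one after the other? B5-O2 is half changed at 34% of the stretch of the path in which the bonds change, and B5-C4 is half changed at 42% of that stretch. On the sequence, the blind forecast that B5-O2 would change before B5-C4 along the path has the numbers leaning in its favour: they put B5-O2 ahead, though not by enough on every measure for a firm call. The forecast that the path would run in one stage holds: the path runs in one stage.

Returning to B5, at 50% of the stretch of the path in which the bonds change the electronic energy at B3LYP-D3(BJ)/def2-SVP in the gas phase is 26.1 kcal/mol above the minimum at the reactant end of the path, with B5-O2 at 1.51 Å (bond order 0.76), B5-C4 at 2.05 Å (0.28). The point at 50% of that stretch is not the path's end: its energy stands 36.5 kcal/mol above the minimum at the product end of the path. The calculation gives a reaction energy in electronic energy between the minima at the two ends of the path at B3LYP-D3(BJ)/def2-SVP in the gas phase that comes to -10.4 kcal/mol.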